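Question: for the fragmentation `N#[C:4][CH2:3][C:9](=O)[O:5]O>>O=[C:9]=[CH2:3].N#[C:4][O:5]O`, how high is the barrier, and how does the number differ from one level of theory to the next on one set of optimised structures?

Answer. The reactant `N#[C:4][CH2:3][C:9](=O)[O:5]O` is a chain. The methylene carbon C3 carries the cyano carbon C4 on one side and the carbonyl carbon C9 on the other. C9 bears its carbonyl oxygen and the peroxy oxygen O5, and O5 carries a hydroxyl group. The products are `[CH2:3]=[C:9]=O`, which keeps C3 and C9, and `N#[C:4][O:5]O`, which keeps C4 and O5. Reading one side against the other gives the bond changes. O5-C4 forms. C3-C4 breaks. C9-O5 breaks. C3-C9 rises to a double bond. The cyano group thus leaves the methylene carbon and ends on the peroxy oxygen, while the remaining two carbons go off with the carbonyl oxygen. At the saddle point the reacting atoms C3, C4, O5 and C9 form a ring of four atoms. The saddle point and the minima on both sides of it were optimised at B3LYP-D3(BJ)/def2-SVP in the gas phase; each other level is a single point on those structures.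

What stands open is this. How high is the barrier at the level of the optimisation? What does each of the other three levels give for it? What does the reaction cost from end to end?

A convention comes before the energies: unless something else is named, an energy here is an electronic energy at B3LYP-D3(BJ)/def2-SVP in the gas phase, and a barrier is counted from the minimum at the reactant end of the path.

As for the barriers, with the saddle point and the minima on both sides kept as optimised at B3LYP-D3(BJ)/def2-SVP, the barrier in electronic energy above the minimum at the reactant end of the path in the gas phase comes to 78.6 kcal/mol at B3LYP-D3(BJ)/def2-SVP, 78.6 kcal/mol at B3LYP/def2-SVP, 81.4 kcal/mol at M06-2X/def2-TZVP and 79.5 kcal/mol at ωB97M-V/def2-TZVP.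

The reaction energies come next, in the same order of levels. The level of the optimisation yields a 50.7 kcal/mol reaction energy in electronic energy between the minima at the two ends of the path at B3LYP-D3(BJ)/def2-SVP in the gas phase. The same structures give a 48.8 kcal/mol reaction energy in electronic energy between the minima at the two ends of the path at B3LYP/def2-SVP//B3LYP-D3(BJ)/def2-SVP in the gas phase. Then comes a 50.1 kcal/mol reaction energy in electronic energy between the minima at the two ends of the path at M06-2X/def2-TZVP//B3LYP-D3(BJ)/def2-SVP in the gas phase. The fourth value is a 50.7 kcal/mol reaction energy in electronic energy between the minima at the two ends of the path at ωB97M-V/def2-TZVP//B3LYP-D3(BJ)/def2-SVP in the gas phase.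

There remain the shifts of the barrier against the level of the optimisation. Set against B3LYP-D3(BJ)/def2-SVP, B3LYP/def2-SVP//B3LYP-D3(BJ)/def2-SVP moves the barrier, counted from the minimum at the reactant end of the path, by 0.1 kcal/mol, which counts as about the same, both in electronic energy in the gas phase. Set against B3LYP-D3(BJ)/def2-SVP, M06-2X/def2-TZVP//B3LYP-D3(BJ)/def2-SVP raises the barrier, counted from the minimum at the reactant end of the path, by 2.8 kcal/mol, both in electronic energy in the gas phase. Set against B3LYP-D3(BJ)/def2-SVP, ωB97M-V/def2-TZVP//B3LYP-D3(BJ)/def2-SVP moves the barrier, counted from the minimum at the reactant end of the path, by 0.9 kcal/mol, which counts as about the same, both in electronic energy in the gas phase.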